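`CC[c:4]1[n:8][n:5][cH:11][n:2][n:9]1.CO[C:7]#[CH:6]`

An ethyl group sits on C4 of the azine `CC[c:4]1[n:8][n:5][cH:11][n:2][n:9]1`, and a hydrogen sits on C11, the other ring carbon. The alkyne `CO[C:7]#[CH:6]` carries a methoxy group on C7 and a hydrogen on C6. The azine ring has six members, four nitrogens and two carbons, and its nitrogens stand in adjacent pairs, N8 with N5 and N9 with N2.

The step is drawn as `CC[c:4]1[n:8][n:5][cH:11][n:2][n:9]1.CO[C:7]#[CH:6]>>CC[C@:4]12[N:8]=[N:5][C@H:11]([N:2]=[N:9]1)[C:7](OC)=[CH:6]2`. The step drawn here, read from left to right, is a Diels-Alder reaction of an azine with an alkyne.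

Which bonds are new on the product side? Two bonds form, C4-C6 and C11-C7. C4-C6 joins the ethyl-bearing ring carbon to the hydrogen-bearing alkyne carbon, and C11-C7 joins the hydrogen-bearing ring carbon to the methoxy-bearing alkyne carbon.

Which bonds are gone? None breaks as drawn. C6-C7, triple in the alkyne, is a double bond in the product.

What becomes of the azine ring? C4-N8, C4-N9, N2-C11 and N5-C11 each drop to a single bond. N8-N5 and N9-N2 each rise to a double bond.

What is the product? The two molecules become one, the bicycle `CC[C@:4]12[N:8]=[N:5][C@H:11]([N:2]=[N:9]1)[C:7](OC)=[CH:6]2`. C4 and C11 are its bridgeheads, linked by three bridges of two atoms each: N8 with N5, N9 with N2, and C6 with C7.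

All energies are electronic energies in the gas phase; the geometries come from B3LYP-D3(BJ)/def2-SVP and stay the same at both levels; by reaction energy is meant the difference between the separate, relaxed molecules of the two sides. From M06-2X/def2-TZVP to ωB97M-V/def2-TZVP this step's reaction energy goes from -45.1 kcal/mol to -48.7 kcal/mol: the reaction energy shifts by -3.6 kcal/mol. Over 182 counted steps of this class, the shift has its median at -3.1 kcal/mol; -4.0 kcal/mol to -2.2 kcal/mol holds eight of ten; this step is among those counted and lies inside that span. Given a further step of the class, take 3.1 kcal/mol off the value at M06-2X/def2-TZVP, and the result estimates that step's reaction energy at ωB97M-V/def2-TZVP; 0.9 kcal/mol is the margin, that span's farthest reach from its median; the margin tells how well the one level can stand in for the other in this class, not how accurate either is. On this step: -45.1 kcal/mol less 3.1 kcal/mol gives -48.2 kcal/mol; at ωB97M-V/def2-TZVP the calculation gives -48.7 kcal/mol, 0.5 kcal/mol away, inside the margin; the rule aside, 3.6 kcal/mol separates the value at M06-2X/def2-TZVP from the value at ωB97M-V/def2-TZVP.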